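`CC(C)(C)[S@:2](=[O:5])[S:4][CH2:9]c1cc(F)cc(F)c1>>CC(C)(C)[S:2][OH:5].Fc1cc(F)cc([CH:9]=[S:4])c1`

`COC(=O)C[CH2:9][S:4][S@:2](C(C)(C)C)=[O:5]>>COC(=O)C[CH:9]=[S:4].CC(C)(C)[S:2][OH:5]`

The two reactions drawn here belong to one class: read from left to right, each is a syn elimination of a thiosulfinate over five centres, giving a thiocarbonyl compound and a sulfenic acid.

The 3,5-difluorophenyl member and the (methoxycarbonyl)methyl member start from the same working end: a tert-butyl group on S2, a sulfinyl oxygen O5 on that same sulfur, a link from S2 to S4, and a link from S4 to the methylene carbon C9. Each starting material is a thiosulfinate, and H9 is one of the two hydrogens on C9. In both members H9 passes from C9 to O5: the H9-O5 bond forms and the H9-C9 bond breaks. The S4-S2 bond breaks in the same step. C9-S4 rises to a double bond, and S2-O5 drops to a single bond. The atoms H9, O5, S2, S4 and C9 make up a ring of five atoms at the transition state.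

The one group that is changed stands directly on C9, an atom that gives up H9 and takes on a double bond to S4. In the 3,5-difluorophenyl member that group is a benzene ring, joined to C9 through one ring carbon, with a fluorine on each of the two meta positions. In the (methoxycarbonyl)methyl member it is a methylene carbon bearing a methyl ester.

Each reaction gives two molecules. One is the same in both: the sulfenic acid, with the tert-butyl group on S2, S2 bonded to O5, and O5 carrying the former H9. The other is a thiocarbonyl compound, in which C9 keeps one hydrogen and the changed group.

The two barriers have the same kind of zero: the reactant at its lowest located minimum; gaps of 1.0 kcal/mol or less are left uncalled; each structure is the one optimised in the gas phase, with the solvent model added by a single-point calculation; every barrier below is an electronic energy at B3LYP-D3(BJ)/def2-SVP.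

The barriers in the gas phase are 14.5 kcal/mol for the 3,5-difluorophenyl member and 17.3 kcal/mol for the (methoxycarbonyl)methyl member; between the two lies a gap of 2.8 kcal/mol, the 3,5-difluorophenyl member being the lower.

In a conductor-like polarizable continuum model of toluene the calculation gives 14.9 kcal/mol for the 3,5-difluorophenyl member and 17.8 kcal/mol for the (methoxycarbonyl)methyl member; the 3,5-difluorophenyl member's is the lower by 2.9 kcal/mol.

The change from the gas phase to the conductor-like model of toluene moves the 3,5-difluorophenyl member's barrier by +0.4 kcal/mol and the (methoxycarbonyl)methyl member's by +0.5 kcal/mol; the gap between the two, counted as the (methoxycarbonyl)methyl member's barrier less the 3,5-difluorophenyl member's, changes from +2.8 kcal/mol to +2.9 kcal/mol, by 0.1 kcal/mol.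

Among 79 counted pairs that 61 reactions of the class form, the median size of a barrier's move is 0.5 kcal/mol, that of a gap's move 0.2 kcal/mol; 0.4 kcal/mol or less is the move of eight gaps in ten; among the 40 pairs with a called gap in the gas phase the order is the same in the conductor-like model of toluene for 36, the other way round for none and too close to call for 4; the count takes in this pair too.

With a further pair of the class in view, the gap in the conductor-like model of toluene is estimated as the gap in the gas phase, plus or minus 0.4 kcal/mol in eight cases of ten; a barrier by itself moves by 0.5 kcal/mol in the median, at least twice as far as a gap (0.2 kcal/mol); how true the continuum model is lies outside these numbers.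

With 0.1 kcal/mol, the move of this pair's gap lies within the allowance of 0.4 kcal/mol; the 3,5-difluorophenyl member has the lower barrier in the gas phase and in the conductor-like model of toluene alike: the order holds.

How often such an estimate holds was counted on some computed cases of the class; for further cases it may hold less often.

The def2-SVP basis is too small for the bonds of oxidised sulfur. Outside that comparison, on the same geometries, the more reliable ωB97M-V/def2-TZVP gives gas-phase barriers of 23.9 kcal/mol for the 3,5-difluorophenyl member and 27.6 kcal/mol for the (methoxycarbonyl)methyl member.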